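The reactant `C/[N:5]=[C:4](C)\[C:6](N)=[N:9]/C` is a chain of four reacting atoms, N5, C4, C6 and N9. Each nitrogen carries a methyl group. C4 bears a further methyl group, and C6 bears an amino group. In the product `C[c:4]1[c:6](N)[n:9](C)[n:5]1C` the same four atoms make up a four-membered ring, and every substituent stays on its atom. Read off the drawings, N9-N5 forms as the only new bond. C4-N5 drops to a single bond, C6-N9 drops to a single bond, and C6-C4 rises to a double bond.

The forecaster reasoned that this is a ring closure driven by four electrons, and that the two methyl groups on nitrogen would turn in the same sense as the ends meet. The forecaster argued that the new nitrogen-nitrogen link should be weak, and that the lone pairs on the two nitrogens would repel each other in the small ring. The forecaster thought the open chain should be stabilised by conjugation and by the amino group. The forecaster concluded that the closure should cost energy, and that the highest point would therefore look like the ring. The forecaster pictured a single pericyclic event, so that the profile should have one barrier with no intermediate. For the height, the forecaster judged that the all-carbon closure would already be demanding, and that nitrogen ends should add to the cost.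

Two conventions come before the numbers. For the energies, barriers are counted from the minimum at the reactant end of the path; unless something else is named they are given in electronic energy, in the gas phase, at B3LYP-D3(BJ)/def2-SVP. For the bonds, the bond orders are of Wiberg's kind, in the IAO basis.

The quantity to watch along the path is the distance between the two nitrogens. At the reactant end of the stretch, 6% into the stretch of the path in which the bonds change, the electronic energy at B3LYP-D3(BJ)/def2-SVP in the gas phase stands at 46.6 kcal/mol above the minimum at the reactant end of the path; N9-N5 is 2.57 Å long (bond order 0.08). Where does the summit stand between the two ends? In the calculation, the transition state lies at 57% of the stretch of the path in which the bonds change. On that position, the blind forecast that the transition state would be late does not hold: judged by how far the bond changes have come, the transition state is central.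

The next place to look is the product end, where the ring is to be inspected. There, 96% into the stretch of the path in which the bonds change, the electronic energy at B3LYP-D3(BJ)/def2-SVP in the gas phase stands at 59.5 kcal/mol above the minimum at the reactant end of the path; N9-N5 is 1.70 Å long (bond order 0.90). As for the course of the bond changes, the blind forecast that the path would run in one stage holds: along the path the bonds change in one stage.

What remains is the height of the summit itself. The optimised saddle point corresponds to a barrier in electronic energy above the minimum at the reactant end of the path at B3LYP-D3(BJ)/def2-SVP in the gas phase that comes to 77.9 kcal/mol. A single-point energy on the same geometries yields a barrier in electronic energy above the minimum at the reactant end of the path at ωB97M-V/def2-TZVP//B3LYP-D3(BJ)/def2-SVP in the gas phase that comes to 82.1 kcal/mol. The blind forecast of 48.0 kcal/mol for the barrier in electronic energy above the minimum at the reactant end of the path at B3LYP-D3(BJ)/def2-SVP in the gas phase was 29.9 kcal/mol too low.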